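`[Cl:9][C:3][Cl:4].[CH:1]#[CH:8]>>[Cl:9][C:3]1([Cl:4])[CH:1]=[CH:8]1`

`[Cl:9][C:3][Cl:4].C[C:8]#[CH:1]>>C[C:8]1=[CH:1][C:3]1([Cl:9])[Cl:4]`

Taken from left to right as drawn, the one reaction is an addition of a singlet carbene to an alkyne (a cyclopropene forms) and so is the other.

In both reactions the left-hand side holds the same carbene, a carbon C3 carrying two chlorine atoms, and beside it an alkyne whose triple bond joins C1 and C8. The right-hand side of each reaction is a single molecule with a three-membered ring. The ring atoms are C1, C3 and C8. Two bonds are new on the right-hand side, C3-C1 and C3-C8, and no bond between any two of these atoms is gone. C1-C8 is a triple bond on the left-hand side and a double bond on the right-hand side. The one group that changes is the group on C8: a hydrogen atom in the hydrogen member, a methyl group in the methyl member. It sits directly on C8, an atom whose bonds change, on both sides: at one end of the alkyne on the left-hand side, on a ring carbon on the right-hand side.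

The four reaction energies are electronic energies, computed at B3LYP-D3(BJ)/def2-SVP; reactants and products keep their gas-phase structures, and the solvent model is applied to these in a single-point calculation; for both members the reaction energy is taken between the separate, relaxed molecules of the two sides, right-hand side less left-hand side; lower means more negative or less positive, and a lower member is named only where the two differ by more than 1.0 kcal/mol.

In the gas phase the hydrogen member shows a reaction energy of -69.8 kcal/mol, the methyl member one of -71.4 kcal/mol; the methyl member's reaction energy is the lower of the two, by 1.6 kcal/mol.

The hydrogen member's reaction energy in a conductor-like polarizable continuum model of toluene amounts to -69.3 kcal/mol, the methyl member's to -71.1 kcal/mol; the difference comes to 1.8 kcal/mol, and the lower value belongs to the methyl member.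

The difference, the methyl member's reaction energy less the hydrogen member's, is what a formal exchange would cost or give: the methyl member's reaction forwards together with the hydrogen member's backwards.

The hydrogen member's reaction energy shifts by +0.5 kcal/mol between the gas phase and the conductor-like model of toluene; the methyl member's shifts by +0.3 kcal/mol; the difference between the two changes by 0.2 kcal/mol, from -1.6 kcal/mol to -1.8 kcal/mol.

For 177 pairs from 135 reactions of the class, signs aside, the median is 0.3 kcal/mol for a reaction energy's shift and 0.2 kcal/mol for a difference's change, and 0.4 kcal/mol bounds the change in eight pairs out of ten; a lower member is named in the gas phase in 79 pairs; in the conductor-like model of toluene that member stays lower in 72, gives way in none, and the call is too close in 7; this pair was itself counted.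

If the pair is a new one of this class, the difference in the gas phase serves as the estimate in the conductor-like model of toluene, to within 0.4 kcal/mol eight times out of ten; in 72 of the 79 ranked pairs the lower member stays the same; the 0.2 kcal/mol of a difference compares with 0.3 kcal/mol for a reaction energy on its own: larger, though not double; whether the continuum model is right in itself, these counts do not say.

For this pair the rule is off by 0.2 kcal/mol, a miss within the 0.4 kcal/mol that covers eight pairs in ten; the ranking is the same both times: the methyl member lies lower in the gas phase and in the conductor-like model of toluene.

How often such an estimate holds was counted on some computed cases of the class; for further cases it may hold less often.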